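In the step `CO[C:1](=[CH2:4])[N-:6][N+:2]#[C:7]COC(C)=O>>CO[C:1]1=[N:6][N:2]=[C:7](COC(C)=O)[CH2:4]1`, a methoxy group sits on C1, and C1 carries the methylene end C4 by a double bond. C1 is also joined to N6, the nitrogen with the formal negative charge. N6 is bonded to N2, the nitrogen with the formal positive charge, and N2 is joined by a triple bond to C7. The other neighbour of C7 is an acetoxymethyl group.

Which bonds must change? C7-C4 forms and closes a five-membered ring of C1, N6, N2, C7 and C4. N6-C1 rises to a double bond, and C1-C4 drops to a single bond. C7-N2 is drawn as a double bond in the product.

As drawn, from left to right, this step is a 1,5-electrocyclisation of an N-vinyl nitrile imine.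

The saddle point and the minima on both sides were optimised at B3LYP-D3(BJ)/def2-SVP in the gas phase, and every other level here is a single point on those geometries. How far does the barrier differ from level to level? Here the level is B3LYP-D3(BJ)/def2-SVP in the gas phase, energies are told in electronic energy and a barrier is measured from the reactant at its lowest located minimum, save where something else is named.

The first single point keeps the basis set of the geometry's own level. In electronic energy in the gas phase, the change from B3LYP-D3(BJ)/def2-SVP to B3LYP/def2-SVP//B3LYP-D3(BJ)/def2-SVP raises the barrier, counted from the reactant at its lowest located minimum, by 1.9 kcal/mol. A different functional then comes in on that basis set. In electronic energy in the gas phase, the change from B3LYP-D3(BJ)/def2-SVP to ωB97X-D/def2-SVP//B3LYP-D3(BJ)/def2-SVP moves the barrier, counted from the reactant at its lowest located minimum, by 0.1 kcal/mol: the two values count as about the same. The basis set changes next, with that functional kept. In electronic energy in the gas phase, the change from B3LYP-D3(BJ)/def2-SVP to ωB97X-D/def2-TZVP//B3LYP-D3(BJ)/def2-SVP moves the barrier, counted from the reactant at its lowest located minimum, by 0.7 kcal/mol: the two values count as about the same. Another functional comes in on this second basis set. In electronic energy in the gas phase, the change from B3LYP-D3(BJ)/def2-SVP to ωB97M-V/def2-TZVP//B3LYP-D3(BJ)/def2-SVP lowers the barrier, counted from the reactant at its lowest located minimum, by 1.3 kcal/mol.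

How high is the barrier itself at each level? The step has a barrier of 13.5 kcal/mol above the reactant at its lowest located minimum, in electronic energy at B3LYP-D3(BJ)/def2-SVP in the gas phase. Next comes a barrier of 15.4 kcal/mol above the reactant at its lowest located minimum, in electronic energy at B3LYP/def2-SVP//B3LYP-D3(BJ)/def2-SVP in the gas phase. The same saddle point then carries a barrier of 13.6 kcal/mol above the reactant at its lowest located minimum, in electronic energy at ωB97X-D/def2-SVP//B3LYP-D3(BJ)/def2-SVP in the gas phase. After it stands a barrier of 14.2 kcal/mol above the reactant at its lowest located minimum, in electronic energy at ωB97X-D/def2-TZVP//B3LYP-D3(BJ)/def2-SVP in the gas phase. The calculation then has a barrier of 12.2 kcal/mol above the reactant at its lowest located minimum, in electronic energy at ωB97M-V/def2-TZVP//B3LYP-D3(BJ)/def2-SVP in the gas phase. One further single point brings a barrier of 14.6 kcal/mol above the reactant at its lowest located minimum, in electronic energy at M06-2X/6-311+G(d,p)//B3LYP-D3(BJ)/def2-SVP in the gas phase.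

What separates the open chain from the closed ring at each level? The step has a reaction energy that comes to -45.0 kcal/mol between the reactant and the product, each at its lowest located minimum, in electronic energy at B3LYP-D3(BJ)/def2-SVP in the gas phase. Next comes a reaction energy that comes to -43.5 kcal/mol between the reactant and the product, each at its lowest located minimum, in electronic energy at B3LYP/def2-SVP//B3LYP-D3(BJ)/def2-SVP in the gas phase. The same two minima then show a reaction energy that comes to -53.1 kcal/mol between the reactant and the product, each at its lowest located minimum, in electronic energy at ωB97X-D/def2-SVP//B3LYP-D3(BJ)/def2-SVP in the gas phase. After it stands a reaction energy that comes to -53.0 kcal/mol between the reactant and the product, each at its lowest located minimum, in electronic energy at ωB97X-D/def2-TZVP//B3LYP-D3(BJ)/def2-SVP in the gas phase. The calculation then has a reaction energy that comes to -55.9 kcal/mol between the reactant and the product, each at its lowest located minimum, in electronic energy at ωB97M-V/def2-TZVP//B3LYP-D3(BJ)/def2-SVP in the gas phase. The further single point brings a reaction energy that comes to -53.0 kcal/mol between the reactant and the product, each at its lowest located minimum, in electronic energy at M06-2X/6-311+G(d,p)//B3LYP-D3(BJ)/def2-SVP in the gas phase.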